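The reaction drawn is `CO[c:9]1o[cH:2][cH:8][cH:1]1.FC(F)[CH:5]=[O:3]>>CO[C@:9]12O[C@H:2]([CH:8]=[CH:1]1)[C@H:5](C(F)F)[O:3]2`. In `CO[c:9]1[cH:1][cH:8][cH:2]o1` a methoxy group stands on the ring carbon C9, while C2, the other carbon bonded to the ring oxygen, bears hydrogen. The aldehyde `[O:3]=[CH:5]C(F)F` has a difluoromethyl group on its carbonyl carbon C5, and in the second member `CCC[CH:5]=[O:3]` has a propyl group on that same atom. Two bonds form, C2-C5 and C9-O3. In the same step C5-O3 drops to a single bond and C8-C1 rises to a double bond. The one group that varies thus stands directly on an atom that gains a bond.

The forecaster reasoned that the difluoromethyl group would lower the carbonyl's empty orbital and make C5 markedly more electrophilic. A propyl group was expected to raise that orbital slightly and leave the aldehyde a sluggish partner. The forecaster judged that this electronic activation would govern the difference. It concluded that the difluoromethyl member would have the lower barrier and put a figure on the gap that would separate the two.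

Here the level is ωB97M-V/def2-TZVP//B3LYP-D3(BJ)/def2-SVP in the gas phase, energies are told in electronic energy and a barrier is measured from the separated molecules, save where something else is named. The blind forecast that the difluoromethyl member would have the lower barrier holds: the barrier in electronic energy above the separated molecules at ωB97M-V/def2-TZVP//B3LYP-D3(BJ)/def2-SVP in the gas phase for the difluoromethyl member, 7.0 kcal/mol, is lower than that for the propyl member, 16.5 kcal/mol. On the size of the gap, the blind forecast of 5.0 kcal/mol for the gap by which the difluoromethyl member would lie below the other, both barriers taken in electronic energy above the separated molecules at ωB97M-V/def2-TZVP//B3LYP-D3(BJ)/def2-SVP in the gas phase, came out 4.5 kcal/mol too small. Between the two members, the barrier in electronic energy above the separated molecules at ωB97M-V/def2-TZVP//B3LYP-D3(BJ)/def2-SVP in the gas phase of the propyl member lies 9.5 kcal/mol above that of the difluoromethyl member.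

The transition state of each member is endo, with the reacting atoms in a ring of six atoms. By bond order is meant the Wiberg bond order in the IAO basis, at B3LYP-D3(BJ)/def2-SVP. The varied group stands on C5. The bond to ask about next is C2-C5. The saddle point of the difluoromethyl member shows 1.81 Å for C2-C5 and 2.20 Å for C9-O3 at the transition state of the difluoromethyl member, and that of the propyl member shows 1.83 Å for C2-C5 and 2.15 Å for C9-O3 at the transition state of the propyl member. Across the pair, the two members are about the same in the C2-C5 distance, the mean share of their change in bond order that the two forming bonds have made and the synchronicity, all at the transition state. The other forming bond is C9-O3, at the carbon bearing the methoxy group. Here C9-O3 at the transition state of the propyl member, 2.15 Å, is shorter than that bond at the transition state of the difluoromethyl member, 2.20 Å.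

Within each member the two forming bonds can then be set against each other. C2-C5 is further along than C9-O3 at the transition state of the difluoromethyl member, and at the transition state of the propyl member, C2-C5 is further along than C9-O3. As for the place on the path, the transition state is central in both members.

The step ends in `CO[C@@]12C=C[C@@H](O1)[C@H](C(F)F)O2` for the difluoromethyl member and in `CCC[C@@H]1O[C@]2(OC)C=C[C@H]1O2` for the propyl member. For these two ends, the reaction energy in electronic energy between the separate, relaxed molecules of the two sides at ωB97M-V/def2-TZVP//B3LYP-D3(BJ)/def2-SVP in the gas phase for the propyl member, -5.3 kcal/mol, is higher than that for the difluoromethyl member, -12.2 kcal/mol. A final comparison comes from the method of the geometries: the barrier in electronic energy above the separated molecules at B3LYP-D3(BJ)/def2-SVP in the gas phase for the difluoromethyl member, 4.1 kcal/mol, is lower than that for the propyl member, 14.5 kcal/mol.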